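`FC(F)(F)/[CH:9]=[CH:7]/[CH:5]=[CH2:2].O=C1C=CC(=O)[CH:3]=[C:4]1Cl`

Start with the bonds that have to change. C2-C4 forms and C9-C3 forms: the methylene end C2 of `[CH2:2]=[CH:5]/[CH:7]=[CH:9]/C(F)(F)F` joins the chlorine-bearing C4 of `O=C1C=CC(=O)[C:4](Cl)=[CH:3]1`, and C9, the carbon with the trifluoromethyl group, joins C3. C4-C3, C2-C5 and C7-C9 each drop to a single bond, and C5-C7 rises to a double bond. At the transition state the reacting atoms form a ring of six atoms, and the calculation has it endo. So how high is the climb to that saddle point? And when you say "the barrier", which number do you mean? One saddle point can carry several, all of them correct, and you are going to meet them in turn.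

Let us fix the convention: barriers are counted from the separated molecules; unless something else is named they are given in electronic energy, in the gas phase, at ωB97M-V/def2-TZVP//B3LYP-D3(BJ)/def2-SVP. Counted that way, the step has a barrier of 17.9 kcal/mol in electronic energy above the separated molecules at ωB97M-V/def2-TZVP//B3LYP-D3(BJ)/def2-SVP in the gas phase.

Now bring in the vibrations, term by term. What does zero-point energy make of it? You get a barrier of 19.4 kcal/mol in electronic energy with zero-point energy above the separated molecules at ωB97M-V/def2-TZVP//B3LYP-D3(BJ)/def2-SVP in the gas phase. Next, enthalpy: the step shows a barrier of 18.7 kcal/mol in enthalpy above the separated molecules at ωB97M-V/def2-TZVP//B3LYP-D3(BJ)/def2-SVP in the gas phase.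

In the harmonic treatment the step carries a barrier of 34.0 kcal/mol in free energy (harmonic, 1 atm) above the separated molecules at ωB97M-V/def2-TZVP//B3LYP-D3(BJ)/def2-SVP in the gas phase. The free energy of activation is the difference in free energy between the saddle point and the starting point of the count, and it is the quantity that enters a rate. What about the low modes? Handled after Grimme, they leave you with a barrier of 34.5 kcal/mol in free energy (low modes after Grimme, 1 atm) above the separated molecules at ωB97M-V/def2-TZVP//B3LYP-D3(BJ)/def2-SVP in the gas phase. And the standard state? Switch it, and the harmonic treatment arrives at a barrier of 32.1 kcal/mol in free energy (harmonic, 1 M) above the separated molecules at ωB97M-V/def2-TZVP//B3LYP-D3(BJ)/def2-SVP in the gas phase. The treatment of low modes after Grimme arrives at a barrier of 32.6 kcal/mol in free energy (low modes after Grimme, 1 M) above the separated molecules at ωB97M-V/def2-TZVP//B3LYP-D3(BJ)/def2-SVP in the gas phase.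

Now the zero of the count. From where do you measure? From the complex of the two molecules the step shows a barrier of 20.9 kcal/mol in electronic energy above the complex of the two partners at ωB97M-V/def2-TZVP//B3LYP-D3(BJ)/def2-SVP in the gas phase. Beside it stands a barrier of 23.9 kcal/mol in free energy (low modes after Grimme, 1 M) above the complex of the two partners at ωB97M-V/def2-TZVP//B3LYP-D3(BJ)/def2-SVP in the gas phase. How far apart lie the two zeros? Counted from the complex of the two partners the barrier in electronic energy at B3LYP-D3(BJ)/def2-SVP in the gas phase is 6.5 kcal/mol higher than counted from the separated molecules. Keep basis-set superposition in mind: with a double-zeta basis, partners that sit close use each other's basis functions, so the complex and the saddle point both come out a few kcal/mol too low relative to the separated molecules.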